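The bonds to be made and broken are read from the reaction as drawn: `C/[CH:3]=[S+:7]/[O-:8].CC(C)(C)[C:6]#[CH:2]>>CC(C)(C)[C:6]1=[CH:2][C@H:3](C)[S:7][O:8]1`. As drawn, from left to right, this step is a 1,3-dipolar cycloaddition of a sulfine (a thiocarbonyl oxide) to an alkyne. Two bonds form, C3-C2 and O8-C6, and no bond breaks as drawn. C3-S7 drops to a single bond, and C2-C6, a triple bond in the alkyne, becomes a double bond.

The sulfine `C/[CH:3]=[S+:7]/[O-:8]` brings a chain of three reacting atoms: C3, S7 and O8. C3 carries one hydrogen and a methyl group, and it is double-bonded to S7. S7 bears a formal positive charge. O8 is joined to S7 alone and bears a formal negative charge. The alkyne `[CH:2]#[C:6]C(C)(C)C` brings two reacting atoms, C2 and C6. C2 is the terminal carbon and carries one hydrogen, and C6 carries a tert-butyl group.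

The pairing as drawn joins the ends of the chain to the ends of the alkyne in one particular way. C3, the methyl-bearing end, meets C2, the hydrogen-bearing carbon. O8, the oxygen end, meets C6, the carbon with the tert-butyl group.

New in the product `C[C@H:3]1[CH:2]=[C:6](C(C)(C)C)[O:8][S:7]1` is a five-membered ring of C6, C2, C3, S7 and O8. C6 now bears the tert-butyl group and O8, and C3 bears a hydrogen, the methyl group and C2 as a stereocentre drawn in one configuration. S7 stands between C3 and O8, and the formal charges are gone.

Gas phase, electronic energies, barriers from the separated molecules; the geometries come from B3LYP-D3(BJ)/def2-SVP. From B3LYP-D3(BJ)/def2-SVP to B3LYP-D3(BJ)/def2-TZVP this step's barrier goes from 8.7 kcal/mol to 16.7 kcal/mol: by +8.0 kcal/mol. Of its class 511 steps are computed alike: for them that move has a median of +8.2 kcal/mol, and eight of ten lie between +6.9 kcal/mol and +9.8 kcal/mol: this step lies inside that span. What to allow for on a next step of this class computed alike: 1.6 kcal/mol around the barrier at B3LYP-D3(BJ)/def2-SVP with the class's median added, as in eight of ten or more of these steps. Held against this step: the sum, 16.9 kcal/mol, lies 0.2 kcal/mol from the barrier at B3LYP-D3(BJ)/def2-TZVP, 16.7 kcal/mol: inside the allowance.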